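What did the forecaster have? Only the drawings, the list of bonds that change, and the questions to be answered. It had no energy, no length and no bond order. I put myself in the same seat and read the reaction, `[H]/N=[CH:6]\[CH2:4][C:8](C(O)O)=[O:3]>>[H]/N=[CH:6]\[O:3][C:8](C(O)O)=[CH2:4]`.

I read the reactant `[H]/N=[CH:6]\[CH2:4][C:8](=[O:3])C(O)O` atom by atom. C6 is the imine carbon. It is bonded to the methylene carbon C4. C4 is bonded to the carbonyl carbon C8, and C8 carries O3 and the dihydroxymethyl group. Now the product `[H]/N=[CH:6]\[O:3][C:8](=[CH2:4])C(O)O`. There C6 is bonded to O3, and C4 is a terminal methylene carbon. So C6-C4 breaks. C6-O3 forms. C8-C4 rises to a double bond. C8-O3 drops to a single bond. The reacting atoms C6, C4, C8 and O3 make a ring of four atoms at the saddle point.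

Now the forecast. The forecaster pictured a shift of the imine carbon from carbon to oxygen through that small ring. It reasoned that such a shift would lack good orbital overlap, so the barrier should be high. The forecaster thought the ring size would add to the cost. It reasoned that the imine nitrogen would make the migrating carbon electrophilic, and that the three-atom fragment left behind would spread the charge. The forecaster judged that the dihydroxymethyl group would matter little. It reasoned that the four-membered geometry should keep both partial bonds long. The forecaster expected the breaking bond to be the longer of the two. Its committed guess was that the transition state would be central.

I commit to geometry as my opening question for the calculation. The saddle point shows lengths of 1.95 Å for C6-O3 and 2.21 Å for C6-C4 at the transition state.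

Next I ask how far each bond has come. One convention is needed: charges are IAO charges and bond orders are Wiberg bond orders in the IAO basis, at B3LYP-D3(BJ)/def2-SVP on the data set's geometries. The two partial bonds to the migrating carbon are C6-O3 with a bond order of 0.36 at the transition state and C6-C4 with a bond order of 0.34. The three-atom backbone has C8-C4 with a bond order of 1.39 and C8-O3 with a bond order of 1.39. In shares of the change: C6-O3 stands at 35% of its change in bond order, and C6-C4 stands at 65% of its change in bond order. On the comparison of the two: C6-C4 is further along than C6-O3 at the transition state. For the mean, on average the two forming and breaking bonds stand at 50% of their change in bond order at the transition state. The calculation also gives a synchronicity of 0.70 at the transition state. The charges come next, and I find a charge of 0.19 e on C6 at the transition state, a charge of -0.45 e on C4 and a charge of -0.47 e on O3.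

Now the energies, and again a convention is needed: what follows is electronic energy at B3LYP-D3/TZVP in the gas phase wherever nothing else is named, with each barrier counted from the reactant as the data set optimised it on its own. The energies are the RGD1 data set's own, at B3LYP-D3/TZVP; the set assigned the saddle point to this reaction with a trained classifier and reports no path followed from it at a DFT level; bond orders and charges are ours, at B3LYP-D3(BJ)/def2-SVP on the data set's geometries. The calculation gives a 63.1 kcal/mol barrier in electronic energy at B3LYP-D3/TZVP in the gas phase (above the reactant as the data set optimised it on its own). Between the two sides it gives a reaction energy of 11.6 kcal/mol in electronic energy at B3LYP-D3/TZVP in the gas phase (between the molecules of the two sides, each as the data set optimised it on its own). For the way back it gives a 51.5 kcal/mol reverse barrier in electronic energy at B3LYP-D3/TZVP in the gas phase (above the product as the data set optimised it on its own).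

Now I go guess by guess. On the forming bond: the blind forecast of 1.95 Å for C6-O3 at the transition state came out exactly right, which counts as a hit. On the breaking bond: the forecast of 2.10 Å for C6-C4 came out 0.11 Å too short, which counts as a hit. On the look of the saddle point: the blind forecast that the transition state would be central holds: the saddle point is central. On the height: the blind forecast of 48.0 kcal/mol for the barrier in electronic energy at B3LYP-D3/TZVP in the gas phase (above the reactant as the data set optimised it on its own) came out 15.1 kcal/mol too low.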